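`N#Cc1cccc([C@H:5]2[CH:1]=[CH:7][S:4]2)c1`

The benzene ring with its cyano group sits on C5 in the step `N#Cc1cccc([C@H:5]2[CH:1]=[CH:7][S:4]2)c1>>N#Cc1cccc(/[CH:5]=[CH:1]/[CH:7]=[S:4])c1`. The step drawn here, read from left to right, is a four-electron ring opening of a 2H-thiete. On the left stands a four-membered ring of three carbons and one sulfur, with one double bond inside it. C5 is the saturated carbon of that ring: it carries one hydrogen and the aryl group, with the cyano group meta to that link on the benzene ring, and the drawing gives C5 a defined configuration. Its ring neighbours are C1 and S4. C1 and C7 each carry one hydrogen and are joined by the ring double bond, and C7 is bonded to S4. S4 carries nothing beyond its two ring bonds. On the right stands an open chain, a thioaldehyde with S4 at one end and the aryl group on C5 at the other. The S4-C5 bond breaks, which opens the ring. C7-C1 drops to a single bond. C1-C5 rises to a double bond, drawn trans, with the aryl group on C5 and C7 on C1 on opposite sides. S4-C7 rises to a double bond. C5 is no stereocentre on the right. Reaction energies are differences between the reactant and the product, each at its lowest located minimum; the two levels differ in how the energy is computed, not in the structures: the geometries are those of B3LYP-D3(BJ)/def2-SVP; the comparison is of electronic energies in the gas phase. This step's reaction energy reads -7.9 kcal/mol at M06-2X/def2-TZVP and -5.9 kcal/mol at ωB97M-V/def2-TZVP; the shift is +2.0 kcal/mol. Over 106 counted steps of this class, the median shift is +1.4 kcal/mol and eight of ten fall between +0.6 kcal/mol and +2.1 kcal/mol; this step, one of those counted, lies inside that span. For a further step in this class, the reaction energy at ωB97M-V/def2-TZVP is estimated as the one at M06-2X/def2-TZVP plus 1.4 kcal/mol; 0.8 kcal/mol is the margin, that span's farthest reach from its median; the margin tells how well the one level can stand in for the other in this class, not how accurate either is; the margin, 0.8 kcal/mol, is more than half of the median's 1.4 kcal/mol: the rule tells which way the reaction energy shifts rather than by how much. Applied to this step, the rule turns -7.9 kcal/mol into -6.5 kcal/mol (plus 1.4 kcal/mol), where ωB97M-V/def2-TZVP gives -5.9 kcal/mol; the difference, 0.6 kcal/mol, is inside the margin; the rule aside, 2.0 kcal/mol separates the value at M06-2X/def2-TZVP from the value at ωB97M-V/def2-TZVP.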